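Look at the structure as drawn before you think about any energy. The reactant is `COC(C)(O)C(C)C#N`, and with labels on the reacting atoms it is `COC(C)(O)[CH:5](C)[C:3]#[N:2]`. C5 is a carbon with one hydrogen. It carries a methyl group, the cyano group through C3, and a neighbouring carbon that bears a methyl group, a hydroxyl group and a methoxy group. C3 is triply bonded to N2. In the product, `[C-:3]#[N+:2][CH:5](C)C(C)(O)OC`, the same two atoms are still triply bonded, yet now N2 is the atom attached to C5, with a formal positive charge on N2 and a formal negative charge on C3. Which bonds have to change? C5-N2 forms and C5-C3 breaks. Nothing else in the drawing is touched.

What would you say from the structures alone? A forecaster who saw no number reasoned as follows. The forecaster pictured C5 bridging C3 and N2 at a single saddle point, and it reasoned that no intermediate could form, so the path should run in a single stage. The forecaster judged that such a bridged arrangement would keep the transition state near the middle of the path. It reasoned that C5-C3 would have to lengthen before C5-N2 could acquire bonding character, so the breaking bond was expected to change before the forming one. On the height, the forecaster argued that trading one sigma bond for another while distorting the triple bond should be costly. The forecaster thought that a secondary migrating carbon would ease the climb somewhat, and it expected the oxygen groups one bond away to help only slightly.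

Now walk along the path with me. Two conventions come with us. On energies: unless something else is named, an energy here is an electronic energy at B3LYP-D3(BJ)/def2-SVP in the gas phase, and a barrier is counted from the minimum at the reactant end of the path. On bonding: bond orders are Wiberg bond orders in the IAO basis.

Where do the three atoms stand near the start of the stretch? Keep your eye on the distance from C5 to N2 and on the bond from C5 to C3: at 4% of the stretch of the path in which the bonds change the electronic energy at B3LYP-D3(BJ)/def2-SVP in the gas phase is 37.8 kcal/mol above the minimum at the reactant end of the path, with C5-N2 at 2.25 Å (bond order 0.06), C5-C3 at 1.53 Å (0.95).

Next, go on to the top of the profile and ask the same of the same two contacts. There, at 51% of that stretch the energy is 63.2 kcal/mol, with C5-N2 at 1.83 Å (bond order 0.48), C5-C3 at 1.87 Å (0.45). And where does the saddle point lie on this stretch? You can place it exactly: the transition state lies at 51% of the stretch of the path in which the bonds change. On its position, the blind forecast that the transition state would be central holds: judged by how far the bond changes have come, the transition state is central.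

How do the two bonds share the stretch? For the forming bond, C5-N2 reaches half of its change at 53% of the stretch of the path in which the bonds change; for the breaking bond, C5-C3 reaches half of its change at 45% of that stretch. The sequence: the blind forecast that C5-C3 would change before C5-N2 along the path has the numbers leaning in its favour: they put C5-C3 ahead, though not by enough on every measure for a firm call. The forecast that the path would run in one stage holds: along the path the bonds change in one stage.

How high is the climb, then? The path's own profile has a barrier in electronic energy above the minimum at the reactant end of the path at B3LYP-D3(BJ)/def2-SVP in the gas phase that comes to 63.2 kcal/mol. A second treatment on the same geometries yields a barrier in electronic energy above the minimum at the reactant end of the path at ωB97M-V/def2-TZVP//B3LYP-D3(BJ)/def2-SVP in the gas phase that comes to 57.9 kcal/mol. As for the height, the blind forecast of 45.0 kcal/mol for the barrier in electronic energy above the minimum at the reactant end of the path at B3LYP-D3(BJ)/def2-SVP in the gas phase was 18.2 kcal/mol too low.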